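Both paths start from the same two molecules and make the same kind of product, and that shared ground is the place to begin. One partner is `C[C:8]#[N+:9][N-:7]c1ccccc1`: C8 carries a methyl group, N7 carries the phenyl ring and a formal minus charge, N9 carries a formal plus charge, and a triple bond joins C8 to N9. The other is `CS[C:4]#[C:5]C`: a triple bond joins C4 to C5, C4 carries the methylthio group and C5 a methyl group. The product on either side is a five-membered ring with two neighbouring nitrogens. The phenyl ring, the methylthio group and the methyl groups ride along as drawn, and N9 takes no new bond.

The fork lies in how the ends meet. On the methylthio-bearing carbon at carbon path, drawn as `C[C:8]#[N+:9][N-:7]c1ccccc1.CS[C:4]#[C:5]C>>CS[c:4]1[c:8](C)[n:9][n:7](-c2ccccc2)[c:5]1C`, C8-C4 and N7-C5 form, and the product is `CSc1c(C)nn(-c2ccccc2)c1C`. On the methylthio-bearing carbon at nitrogen path, drawn as `C[C:8]#[N+:9][N-:7]c1ccccc1.CS[C:4]#[C:5]C>>CS[c:4]1[n:7](-c2ccccc2)[n:9][c:8](C)[c:5]1C`, C8-C5 and N7-C4 form, and the product is `CSc1c(C)c(C)nn1-c1ccccc1`. In the product of the methylthio-bearing carbon at carbon path the methylthio group sits between two ring carbons that each carry a methyl group; in the product of the methylthio-bearing carbon at nitrogen path it sits next to the nitrogen with the phenyl ring. How far have the new bonds come at each transition state? Do the two new bonds of a path keep pace with each other? Which path has the smaller barrier, and by how much?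

Take the methylthio-bearing carbon at carbon path. Its saddle point shows lengths of 2.32 Å for C8-C4 and 2.50 Å for N7-C5 at the transition state of the methylthio-bearing carbon at carbon path. Progress along a bond needs a yardstick, and here the bond orders are of Wiberg's kind, in the IAO basis, at B3LYP-D3(BJ)/def2-SVP. On average the two forming bonds stand at 15% of their change in bond order at the transition state of the methylthio-bearing carbon at carbon path.

Now the methylthio-bearing carbon at nitrogen path. Its saddle point has lengths of 2.26 Å for C8-C5 and 2.57 Å for N7-C4 at the transition state of the methylthio-bearing carbon at nitrogen path. On average the two forming bonds stand at 15% of their change in bond order.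

Next come the heights of the two saddle points. What follows is electronic energy at ωB97M-V/def2-TZVP on geometries from B3LYP-D3(BJ)/def2-SVP in the gas phase wherever nothing else is named, with each barrier counted from the separated molecules. Set side by side, going from the methylthio-bearing carbon at nitrogen path to the methylthio-bearing carbon at carbon path lowers the barrier in electronic energy above the separated molecules at ωB97M-V/def2-TZVP//B3LYP-D3(BJ)/def2-SVP in the gas phase by 2.5 kcal/mol, from 8.4 kcal/mol to 5.9 kcal/mol. For the fork drawn above, the methylthio-bearing carbon at carbon path is favoured over the methylthio-bearing carbon at nitrogen path, of the paths computed.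

What sets the two saddle points apart? One question is where each stands on its path, and the transition state is early in both paths. Another is whether the two new bonds of a path keep pace. The synchronicity at the transition state of the methylthio-bearing carbon at carbon path, 0.87, is larger than that at the transition state of the methylthio-bearing carbon at nitrogen path, 0.79. Taking one pair of new bonds on its own, C8-C4 and N7-C5 are about equally far along at the transition state of the methylthio-bearing carbon at carbon path.

Now the reaction energies of the two products. The reaction energy in electronic energy between the separate, relaxed molecules of the two sides at ωB97M-V/def2-TZVP//B3LYP-D3(BJ)/def2-SVP in the gas phase on the methylthio-bearing carbon at nitrogen path, -106.3 kcal/mol, is higher than that on the methylthio-bearing carbon at carbon path, -108.3 kcal/mol.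

How much does the gap between the barriers hang on the method? The barrier in electronic energy above the separated molecules at B3LYP-D3(BJ)/def2-SVP in the gas phase on the methylthio-bearing carbon at carbon path, 2.4 kcal/mol, is lower than that on the methylthio-bearing carbon at nitrogen path, 4.3 kcal/mol.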